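Student: How high is the barrier when the hydroxymethyl group moves from one nitrogen to the next, and how does the number depend on the level named beside it?

Tutor: Let us start with the drawn structures. The reactant is `C/[N:1]=[N:2]/[N:7](C)[CH2:8]O`. It holds a chain of three nitrogen atoms. N1 carries a methyl group and is double-bonded to N2. N2 is joined by a single bond to N7. N7 carries a methyl group of its own and the methylene carbon C8, and C8 bears the hydroxyl group. In the product, `C/[N:1]=[N+:2](/[N-:7]C)[CH2:8]O`, the hydroxymethyl group sits on the middle nitrogen. The C8-N7 bond breaks and the C8-N2 bond forms, both in the same step. As drawn, N2 now has a formal positive charge and N7 a formal negative charge, while the reactant has no formal charges at all. N2 and N7 are direct neighbours, so C8 passes from an atom to the one bonded to it.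

What does such a shift cost, and where does the charge-separated product lie against the reactant? Before any energy, the convention: energies are given in electronic energy at B3LYP-D3(BJ)/def2-SVP in the gas phase, unless something else is named, and a barrier is counted from the minimum at the reactant end of the path. The saddle point and the minima on both sides of it were optimised there, and every other level is a single point on those geometries.

For the climb to the saddle point the calculation finds a barrier of 69.5 kcal/mol in electronic energy above the minimum at the reactant end of the path at B3LYP-D3(BJ)/def2-SVP in the gas phase. For the product end of the path it returns a 24.5 kcal/mol reaction energy in electronic energy between the minima at the two ends of the path at B3LYP-D3(BJ)/def2-SVP in the gas phase.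

What is the share of the dispersion term? Here, at B3LYP-D3(BJ)/def2-SVP, in electronic energy, the D3(BJ) dispersion term moves the barrier, counted from the minimum at the reactant end of the path, by 0.6 kcal/mol, which counts as about the same.

Two further levels remain. What does each give for this saddle point? For the one, set against B3LYP-D3(BJ)/def2-SVP, M06-2X/def2-TZVP//B3LYP-D3(BJ)/def2-SVP raises the barrier, counted from the minimum at the reactant end of the path, by 4.6 kcal/mol, both in electronic energy in the gas phase. Its value for the product end is a 25.7 kcal/mol reaction energy in electronic energy between the minima at the two ends of the path at M06-2X/def2-TZVP//B3LYP-D3(BJ)/def2-SVP in the gas phase. For the other, set against B3LYP-D3(BJ)/def2-SVP, ωB97M-V/def2-TZVP//B3LYP-D3(BJ)/def2-SVP raises the barrier, counted from the minimum at the reactant end of the path, by 3.7 kcal/mol, both in electronic energy in the gas phase. There the two minima are separated by a 26.4 kcal/mol reaction energy in electronic energy between the minima at the two ends of the path at ωB97M-V/def2-TZVP//B3LYP-D3(BJ)/def2-SVP in the gas phase.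

Side by side, the barrier in electronic energy above the minimum at the reactant end of the path in the gas phase, always with the saddle point and the minima on both sides as optimised at B3LYP-D3(BJ)/def2-SVP, comes to 69.5 kcal/mol at B3LYP-D3(BJ)/def2-SVP, 70.0 kcal/mol at B3LYP/def2-SVP, 74.0 kcal/mol at M06-2X/def2-TZVP and 73.1 kcal/mol at ωB97M-V/def2-TZVP.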